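Notes to self on one step, read from the left side of the arrow. At the reactant end of the path stand two partners, and the reaction as drawn is `Cl[C:6]#[N+:3][N-:4]c1ccccc1.c1coc([C:1]#[N:5])n1>>Cl[c:6]1[n:3][n:4](-c2ccccc2)[c:1](-c2ncco2)[n:5]1`. As drawn, from left to right, this step is a 1,3-dipolar cycloaddition of a nitrile imine to a nitrile.

On the left, the chlorine sits on C6. C6 is drawn with a triple bond to N3, N3 carries the plus charge and is singly bonded to N4, and N4 carries the minus charge and a phenyl ring. C6, N3 and N4 make a chain of three atoms. The other partner brings C1 and N5, drawn with a triple bond between them. C1 is attached to a five-membered ring holding one oxygen and one nitrogen, at the ring carbon that lies between those two atoms.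

Two bonds form: C6-N5 and N4-C1. Each one joins an end of the chain to an end of the cyano group. The right side of the arrow has a new five-membered ring. Going round it: C6, N3, N4, C1, N5 and back to C6. The chlorine stays on C6, the phenyl ring on N4 and the other ring on C1, and no formal charges are drawn there. C6-N3 and N5-C1, both drawn triple on the left, are ring bonds on the right.

Two conventions for everything below. Unless something else is named, an energy here is an electronic energy at B3LYP-D3(BJ)/def2-SVP in the gas phase, and a barrier is counted from the complex of the two partners. Also, the bond orders are of Wiberg's kind, in the IAO basis. The path runs in one stage.

Where on the way from left to right does the transition state lie? The transition state lies at 28% of the stretch of the path in which the bonds change. How high does it stand? The climb comes out as a 9.3 kcal/mol barrier in electronic energy above the complex of the two partners at B3LYP-D3(BJ)/def2-SVP in the gas phase. Right beside it stands an 11.4 kcal/mol barrier in electronic energy above the complex of the two partners at ωB97M-V/def2-TZVP//B3LYP-D3(BJ)/def2-SVP in the gas phase. How far have the bond changes come at the transition state? Judged by how far the bond changes have come at the transition state, 17% on average (under 40% early, over 60% late), the transition state is early; the per cent of the stretch says where it lies on the way, which is another measure.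

Four atoms to watch now: C6, N5, N4 and C1. What do the two new contacts look like beyond the transition state? 51% into the stretch of the path in which the bonds change, the electronic energy at B3LYP-D3(BJ)/def2-SVP in the gas phase stands at 1.4 kcal/mol above the complex of the two partners; C6-N5 is 1.78 Å long (bond order 0.67), N4-C1 is 2.11 Å long (0.41). Then C6-N5 and N4-C1 once more, with C6 still carrying the chlorine and N4 the phenyl ring. 96% into that stretch the energy stands at -55.6 kcal/mol; C6-N5 is 1.38 Å long (bond order 1.25), N4-C1 is 1.50 Å long (1.12). The point at 96% of that stretch is not the path's end: its energy stands 21.6 kcal/mol above the minimum at the product end of the path. The calculation gives a -77.2 kcal/mol reaction energy in electronic energy between the minima at the two ends of the path at B3LYP-D3(BJ)/def2-SVP in the gas phase.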